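`C[C:4]#[N+:3][CH2-:2].COC[C:5]#[N:8]`

What does replacing the methoxymethyl group on C5 by a 1,3-dioxolan-2-yl group change in the addition of a cyano group to the ylide `[CH2-][N+]#CC`?

As drawn, the two reactions are `C[C:4]#[N+:3][CH2-:2].COC[C:5]#[N:8]>>COC[C:5]1=[N:8][CH2:2][N:3]=[C:4]1C` and `C[C:4]#[N+:3][CH2-:2].C1COC([C:5]#[N:8])O1>>C[C:4]1=[N:3][CH2:2][N:8]=[C:5]1C1OCCO1`. The ylide carries a methyl group on C4 and two hydrogens on its methylene end, C2, with N3 between these carbons. This partner is identical in both reactions. The other partner brings the cyano group, C5 and N8, and C5 bears the group that varies. In the methoxymethyl member the carbon attached to C5 carries one oxygen. In the 1,3-dioxolan-2-yl member the carbon attached to C5 carries two oxygens, both in a ring of its own.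

C4-C5 forms and C2-N8 forms in the same step, and each product holds a new five-membered ring. In that ring the methylene carbon C2 stands between N3 and N8. The group that varies thus stands directly on an atom that gains a bond, while N8, next to that atom, takes the other new bond.

Three questions are open. How high is the barrier in each member? What do the two transition states show at the new bonds and on the reacting carbons? Where does each step end?

The barrier comes at the outset. What follows is electronic energy at ωB97M-V/def2-TZVP on geometries from B3LYP-D3(BJ)/def2-SVP in the gas phase wherever nothing else is named, with each barrier counted from the separated molecules. Going from the methoxymethyl member to the 1,3-dioxolan-2-yl member lowers the barrier in electronic energy above the separated molecules at ωB97M-V/def2-TZVP//B3LYP-D3(BJ)/def2-SVP in the gas phase by 1.9 kcal/mol, from 5.1 kcal/mol to 3.2 kcal/mol.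

Now the transition states. The bond orders are of Wiberg's kind, in the IAO basis and the charges are IAO charges, at B3LYP-D3(BJ)/def2-SVP. As for the position on the path, the transition state is early in both members.

The bond to ask about next is C4-C5, formed at the carbon that carries the group. How far has it come, and how far has C2-N8 come at the other side of the ring? The two members are about the same in the share of its change in bond order that C4-C5 has made, the share of its change in bond order that C2-N8 has made and the charge on N8, all at the transition state.

What of the reacting carbons, taken one at a time? On C5, the atom bearing the group, the charge on C5 at the transition state of the methoxymethyl member, 0.07 e, is more positive than that at the transition state of the 1,3-dioxolan-2-yl member, 0.04 e. At the methylene end, the charge on C2 at the transition state of the 1,3-dioxolan-2-yl member, -0.18 e, is more negative than that at the transition state of the methoxymethyl member, -0.15 e. For the carbon that meets C5, the calculation has C4 with a charge of 0.02 e at the transition state of the methoxymethyl member and C4 with a charge of 0.04 e at the transition state of the 1,3-dioxolan-2-yl member.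

The last question concerns the finished ring, and for the two products the reaction energy in electronic energy between the separate, relaxed molecules of the two sides at ωB97M-V/def2-TZVP//B3LYP-D3(BJ)/def2-SVP in the gas phase for the methoxymethyl member, -67.7 kcal/mol, is higher than that for the 1,3-dioxolan-2-yl member, -70.8 kcal/mol.

Returning to the barrier, the barrier in electronic energy above the separated molecules at B3LYP-D3(BJ)/def2-SVP in the gas phase for the methoxymethyl member, 2.2 kcal/mol, is higher than that for the 1,3-dioxolan-2-yl member, -0.3 kcal/mol.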